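`O=C(C(F)(F)F)[C@H:6]1[CH:4]=[CH:7][CH2:2][S:1]1(=O)=O`

Only one thing separates these two reactants: the group on C6, trifluoroacetyl in `O=C(C(F)(F)F)[C@H:6]1[CH:4]=[CH:7][CH2:2][S:1]1(=O)=O` and tert-butyl in `CC(C)(C)[C@@H:6]1[CH:4]=[CH:7][CH2:2][S:1]1(=O)=O`. Each ring has five atoms, S1, C2, C7, C4 and C6, with a double bond between C4 and C7 and two oxygens on S1. The trifluoroacetyl member reacts as `O=C(C(F)(F)F)[C@H:6]1[CH:4]=[CH:7][CH2:2][S:1]1(=O)=O>>O=C(C(F)(F)F)/[CH:6]=[CH:4]/[CH:7]=[CH2:2].O=[S:1]=O`, and `CC(C)(C)[C@@H:6]1[CH:4]=[CH:7][CH2:2][S:1]1(=O)=O>>CC(C)(C)/[CH:6]=[CH:4]/[CH:7]=[CH2:2].O=[S:1]=O` is the tert-butyl counterpart. C6-S1 and C2-S1 break, S1 leaves with its two oxygens as sulfur dioxide, C6-C4 and C7-C2 each rise to a double bond, and C4-C7 drops to a single bond.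

The group sits directly on C6, an atom at one end of a breaking bond. The tert-butyl group joins C6 through a carbon bearing three methyl groups; the trifluoroacetyl group joins it through a carbonyl carbon whose neighbour carries three fluorines. C2, the other carbon on S1, carries two hydrogens in both members. What does swapping one group for the other do to the barrier? Does the change stay at C6, or does it reach C2 on the far side of S1? What happens to the charge on the atoms around it?

Throughout, barriers are counted from the reactant at its lowest located minimum; unless something else is named they are given in electronic energy, in the gas phase, at ωB97M-V/def2-TZVP//B3LYP-D3(BJ)/def2-SVP. In the calculation, from the tert-butyl member to the trifluoroacetyl member the barrier in electronic energy above the reactant at its lowest located minimum at ωB97M-V/def2-TZVP//B3LYP-D3(BJ)/def2-SVP in the gas phase goes down by 1.9 kcal/mol, from 31.0 kcal/mol to 29.1 kcal/mol. Beside that pair, the barrier in electronic energy above the reactant at its lowest located minimum at B3LYP-D3(BJ)/def2-SVP in the gas phase for the tert-butyl member, 18.3 kcal/mol, is higher than that for the trifluoroacetyl member, 15.3 kcal/mol.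

Now the two transition states, one bond at a time. For these, bond orders are Wiberg bond orders in the IAO basis and charges are IAO charges, at B3LYP-D3(BJ)/def2-SVP. Where does C6-S1, the bond on the carbon that carries the group, stand, and what charge sits on C2? The two members are about the same in the share of its change in bond order that C6-S1 has made and the charge on C2, all at the transition state. How far has C2-S1, the other bond to S1, come? The share of its change in bond order that C2-S1 has made at the transition state of the tert-butyl member, 54%, is larger than that at the transition state of the trifluoroacetyl member, 45%. At the transition state of the tert-butyl member, C6-S1 and C2-S1 are about equally far along. Along the whole step, the transition state is central in both members. What of the atom that carries the group? At C6 itself, the charge on C6 at the transition state of the trifluoroacetyl member, -0.25 e, is more negative than that at the transition state of the tert-butyl member, -0.14 e.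

Where does each reaction end, with the diene and sulfur dioxide apart? The reaction energy in electronic energy between the separate, relaxed molecules of the two sides at ωB97M-V/def2-TZVP//B3LYP-D3(BJ)/def2-SVP in the gas phase for the trifluoroacetyl member, 8.6 kcal/mol, is lower than that for the tert-butyl member, 16.0 kcal/mol.

S1 is the atom that both breaking bonds share, and its charge comes next. The charge on S1 at the transition state of the trifluoroacetyl member, 1.55 e, is more positive than that at the transition state of the tert-butyl member, 1.50 e. Does the charge on S1 at the transition state go along with the barrier? In this pair the lower barrier in electronic energy above the reactant at its lowest located minimum at ωB97M-V/def2-TZVP//B3LYP-D3(BJ)/def2-SVP in the gas phase goes with the more positive charge on S1 at the transition state.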